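The forecaster had the drawn reaction, the bonds that change, the level and the medium, and it had no number of the calculation. The structures are the starting point for any reader as well: `CC[S@:5](=O)c1cc(F)cc(F)c1.C[C:7](=[O:2])[O:1][OH:8]>>CC[S@:5](=O)(c1cc(F)cc(F)c1)=[O:8].C[C:7]([OH:2])=[O:1]`. The step drawn here, read from left to right, is an oxidation of a sulfoxide to a sulfone by a peracid. Partner A is `CC[S@:5](=O)c1cc(F)cc(F)c1`, which bears S5, and partner B is `C[C:7](=[O:2])[O:1][OH:8]`, which bears O1, O2, H8, C7 and O8.

S5 carries an ethyl group, an oxygen and an aryl ring with two fluorines. In partner B, C7 bears a methyl group, O2 and O1, and the chain goes on from O1 to O8 and H8. Two bonds form and two break: S5-O8 and H8-O2 form, while O8-H8 and O8-O1 break. O8 thus passes from O1 to S5, and H8 passes from O8 to O2.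

The forecaster judged that the groups on the reacting atoms would set the height of the barrier. It reasoned that the oxygen already on S5 would pull electron density away from the sulfur. It reasoned that the aryl ring would withdraw further by induction, and that the ethyl group would donate a little. The forecaster thought the acetyl group would be a modest activator. S5 should then be a considerably weaker nucleophile than a sulfide sulfur, and the barrier should stand clearly above that of a sulfide.

The forecaster pictured a saddle point at which O8-O1 would be stretching and S5 would be closing on O8. H8 should have hardly started to leave O8 at that point. O8-H8 should therefore stay close to its normal length, only slightly stretched. H8-O2 should still be a long contact. The forecaster reasoned that the step would be strongly exothermic and that the proton would not yet have moved, so the transition state should lie early.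

The calculation comes in here. Energies are given in electronic energy at ωB97M-V/def2-TZVP//B3LYP-D3(BJ)/def2-SVP in the gas phase, unless something else is named, and a barrier is counted from the separated molecules. Turning to the height of the saddle point, the barrier in electronic energy above the separated molecules in the gas phase, always with the saddle point and the minima on both sides as optimised at B3LYP-D3(BJ)/def2-SVP, comes to 6.7 kcal/mol at B3LYP-D3(BJ)/def2-SVP, 10.2 kcal/mol at B3LYP/6-31G(d), 22.4 kcal/mol at M06-2X/def2-TZVP, 18.4 kcal/mol at ωB97X-D/def2-TZVP and 19.0 kcal/mol at ωB97M-V/def2-TZVP. The blind forecast of 21.0 kcal/mol for the barrier in electronic energy above the separated molecules at ωB97M-V/def2-TZVP//B3LYP-D3(BJ)/def2-SVP in the gas phase lies 2.0 kcal/mol over the calculated value and counts as a hit. Split by partner, the 3.2 kcal/mol of electronic energy to distort partner A, the 23.3 kcal/mol of electronic energy to distort partner B and the electronic interaction energy of -19.8 kcal/mol between them add up to the barrier of 6.7 kcal/mol in electronic energy above the separated molecules at B3LYP-D3(BJ)/def2-SVP in the gas phase. For the frontier orbitals, the gap from the HOMO of partner A to the LUMO of partner B at B3LYP-D3(BJ)/def2-SVP, 6.1 eV, is smaller than the gap from the HOMO of partner B to the LUMO of partner A at B3LYP-D3(BJ)/def2-SVP, 6.5 eV.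

The geometry comes next, beginning with the proton. The path starts with O8-H8 at 0.99 Å at the reactant end of the path and reaches O8-H8 at 1.01 Å at the transition state. The forecast of 1.02 Å for O8-H8 is 0.01 Å longer than the calculated value and counts as a hit. On the receiving side, the path ends with H8-O2 at 0.99 Å at the product end of the path, and the saddle point on the way there has H8-O2 at 1.65 Å at the transition state. The forecast of 1.65 Å for H8-O2 is exactly the calculated value and counts as a hit. Among the heavier atoms, the optimised saddle point has S5-O8 at 2.10 Å, against S5-O8 at 1.48 Å at the product end of the path. The oxygen-oxygen link goes from O8-O1 at 1.43 Å at the reactant end of the path to O8-O1 at 1.80 Å at the transition state.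

Bond orders and charges add to these lengths. The charges are IAO charges and the bond orders are of Wiberg's kind, in the IAO basis, at B3LYP-D3(BJ)/def2-SVP. At the saddle point the calculation has a bond order of 0.35 for S5-O8 at the transition state and a bond order of 0.15 for H8-O2. For the two bonds being given up, the bond order of O8-H8 at the transition state, 0.71, is larger than that of O8-O1, 0.51. Partner A has given up 0.40 e of charge at the transition state, and partner B has taken up 0.40 e of charge at the transition state. On the sulfur, the path leads from S5 with a charge of 1.06 e at the reactant end of the path to S5 with a charge of 1.29 e at the transition state. On the oxygen that leaves with the acid, it leads from O1 with a charge of -0.17 e at the reactant end of the path to O1 with a charge of -0.34 e at the transition state.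

How far has each bond come? O8-O1 has covered 48% of the way to its product bond order, while S5-O8 has covered 31% of the way to its product bond order. Of the two bonds to the proton, H8-O2 has covered 11% of the way to its product bond order, and O8-H8 has covered 8% of the way to its product bond order. Along the path S5-O8 lags behind O8-O1, and along the path H8-O2 and O8-H8 change together. Along the path the bonds change in one stage. The four forming and breaking bonds have made 25% of their change in bond order on average at the transition state. The same saddle point carries a synchronicity of 0.60 at the transition state. The blind forecast that the transition state would be early holds: this is an early transition state.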